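The question is how high the barrier of this step stands, and what that number does when the level of theory and the medium are changed.

The step as drawn is `[CH2:1]=[N+:5]=[N-:4].O=[N+]([O-])c1ccc(C[C:9]#[CH:8])cc1>>O=[N+]([O-])c1ccc(C[C:9]2=[CH:8][N:4]=[N:5][CH2:1]2)cc1`. In the alkyne, C8 carries a hydrogen, and C9 carries a methylene group that links it to a benzene ring with a nitro group at the opposite ring position. In the diazo partner, C1 is a methylene end bonded to the central N5, and N4 is the terminal nitrogen. The step drawn here, read from left to right, is a 1,3-dipolar cycloaddition of a diazo compound to an alkyne. The bonds C1-C9 and N4-C8 form, and a ring of five atoms closes. In that ring C1-N5 drops to a single bond, and C9-C8 is drawn as a double bond.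

The forecaster reasoned that the nitro group was too remote from the triple bond to matter much. It thought that the substituent at C9 would offset the weak pull of that group on the alkyne orbitals. From this the barrier should stand somewhat above that of a typical electron-poor alkyne. The forecaster argued that two new sigma bonds would replace one pi bond of the alkyne and one of the dipole, and it expected a strong release of energy.

Now for the energies. What follows is electronic energy at ωB97M-V/def2-TZVP on geometries from B3LYP-D3(BJ)/def2-SVP in the gas phase, with each barrier counted from the separated molecules, wherever nothing else is named. The calculation finds a barrier that comes to 16.8 kcal/mol above the separated molecules, in electronic energy at ωB97M-V/def2-TZVP//B3LYP-D3(BJ)/def2-SVP in the gas phase. The blind forecast of 14.0 kcal/mol for the barrier in electronic energy above the separated molecules at ωB97M-V/def2-TZVP//B3LYP-D3(BJ)/def2-SVP in the gas phase turned out 2.8 kcal/mol too low.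

The next question is how this number depends on the level of theory. Across the levels, with the saddle point and the minima on both sides kept as optimised at B3LYP-D3(BJ)/def2-SVP, the barrier in electronic energy above the separated molecules in the gas phase comes to 13.3 kcal/mol at B3LYP-D3(BJ)/def2-SVP, 15.5 kcal/mol at B3LYP-D3(BJ)/def2-TZVP, 16.2 kcal/mol at M06-2X/6-311+G(d,p), 16.7 kcal/mol at ωB97X-D/6-311+G(d,p) and 16.8 kcal/mol at ωB97M-V/def2-TZVP. Each shift can be read against the level that supplied the geometries. Staying with the same functional, set against B3LYP-D3(BJ)/def2-SVP, B3LYP-D3(BJ)/def2-TZVP//B3LYP-D3(BJ)/def2-SVP raises the barrier, counted from the separated molecules, by 2.2 kcal/mol; both barriers are in electronic energy in the gas phase. With another functional and basis set, set against B3LYP-D3(BJ)/def2-SVP, M06-2X/6-311+G(d,p)//B3LYP-D3(BJ)/def2-SVP raises the barrier, counted from the separated molecules, by 2.9 kcal/mol; both barriers are in electronic energy in the gas phase. A third comparison completes the set: set against B3LYP-D3(BJ)/def2-SVP, ωB97X-D/6-311+G(d,p)//B3LYP-D3(BJ)/def2-SVP raises the barrier, counted from the separated molecules, by 3.4 kcal/mol; both barriers are in electronic energy in the gas phase.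

Solvent comes last, with two continuum models for each of two solvents. For acetonitrile, at B3LYP-D3(BJ)/def2-SVP, in electronic energy, a conductor-like polarizable continuum model of acetonitrile in place of the gas phase raises the barrier, counted from the separated molecules, by 1.4 kcal/mol. Beside it, at B3LYP-D3(BJ)/def2-SVP, in electronic energy, the SMD (solvation model based on density) continuum model of acetonitrile in place of the gas phase moves the barrier, counted from the separated molecules, by 0.7 kcal/mol: the two values count as about the same. For toluene, at B3LYP-D3(BJ)/def2-SVP, in electronic energy, a conductor-like polarizable continuum model of toluene in place of the gas phase moves the barrier, counted from the separated molecules, by 0.9 kcal/mol: the two values count as about the same. With the other toluene model, at B3LYP-D3(BJ)/def2-SVP, in electronic energy, the SMD (solvation model based on density) continuum model of toluene in place of the gas phase moves the barrier, counted from the separated molecules, by 0.3 kcal/mol: the two values count as about the same.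

What remains is where the step leads. The path has a reaction energy of -49.2 kcal/mol between the minima at the two ends of the path, in electronic energy at B3LYP-D3(BJ)/def2-SVP in the gas phase. It also has a reaction energy of -52.2 kcal/mol between the minima at the two ends of the path, in electronic energy at ωB97M-V/def2-TZVP//B3LYP-D3(BJ)/def2-SVP in the gas phase. The step has a reaction energy of -56.2 kcal/mol between the separate, relaxed molecules of the two sides, in electronic energy at ωB97M-V/def2-TZVP//B3LYP-D3(BJ)/def2-SVP in the gas phase. The blind forecast of -48.0 kcal/mol for the reaction energy in electronic energy between the separate, relaxed molecules of the two sides at ωB97M-V/def2-TZVP//B3LYP-D3(BJ)/def2-SVP in the gas phase turned out 8.2 kcal/mol too high.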